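Let us begin with the groups around the reacting atoms in what we have drawn, `Cc1ccc(/[N:1]=[CH:2]/[CH:6]=[C:5](/C)[CH3:8])cc1>>Cc1ccc([NH:1]/[CH:2]=[CH:6]\[C:5](C)=[CH2:8])cc1`. On the left, N1 carries an aryl ring with a methyl group para to it, and N1 is double-bonded to C2. C2 is joined to C6, C6 is double-bonded to C5, and C5 carries two methyl groups. One of those methyl carbons is C8, and H8 sits on it.

The step drawn here, read from left to right, is a [1,5] sigmatropic shift of hydrogen from a methyl group, cis to the imine carbon and facing the lone pair of nitrogen, to the nitrogen of a 1-azadiene, giving a dienamine.

To reach the right side of the board, H8-C8 breaks and H8-N1 forms. Along the chain, C2-N1 drops to a single bond, C6-C2 rises to a double bond, C5-C6 drops to a single bond and C8-C5 rises to a double bond.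

What would we expect from the structures alone? The forecaster reasoned that H8 would have to bridge C8 and N1 while the chain folded. It reasoned that H8-N1 would repay the loss of H8-C8 only in part. The forecaster thought that the imine nitrogen would ease this somewhat, since its electronegativity and lone pair should help. The aryl group on N1 should spread any developing charge. The forecaster concluded that the climb would stay below that of an all-carbon chain.

For the two ends of the path, the forecaster reasoned that trading the imine for an enamine would cost energy. Trading the alkene at C5 for a terminal methylene at C8 should cost energy too. Conjugation from the aryl ring through N1 to C8 should recover some of that. The forecaster concluded that the product would lie above the reactant.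

Before any energy goes on the board, we fix our ground: unless something else is named, barriers are counted from the minimum at the reactant end of the path and given in electronic energy, in the gas phase, at ωB97M-V/def2-TZVP//B3LYP-D3(BJ)/def2-SVP. The saddle point stands at a barrier of 29.0 kcal/mol above the minimum at the reactant end of the path, in electronic energy at ωB97M-V/def2-TZVP//B3LYP-D3(BJ)/def2-SVP in the gas phase. On this climb, the blind forecast of 33.0 kcal/mol for the barrier in electronic energy above the minimum at the reactant end of the path at ωB97M-V/def2-TZVP//B3LYP-D3(BJ)/def2-SVP in the gas phase turned out 4.0 kcal/mol too high.

Now we walk through the kinds of energy for this one saddle point. Our first stop is a barrier of 26.1 kcal/mol above the minimum at the reactant end of the path, in electronic energy with zero-point energy at ωB97M-V/def2-TZVP//B3LYP-D3(BJ)/def2-SVP in the gas phase. Enthalpy comes next, with a barrier of 25.6 kcal/mol above the minimum at the reactant end of the path, in enthalpy at ωB97M-V/def2-TZVP//B3LYP-D3(BJ)/def2-SVP in the gas phase.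

The free energy of activation is the free energy of the saddle point minus that of the reactant, the quantity that enters the rate constant in transition state theory.

The harmonic treatment brings us to a barrier of 26.2 kcal/mol above the minimum at the reactant end of the path, in free energy (harmonic, 1 atm) at ωB97M-V/def2-TZVP//B3LYP-D3(BJ)/def2-SVP in the gas phase. With the low modes handled after Grimme, we arrive at a barrier of 26.4 kcal/mol above the minimum at the reactant end of the path, in free energy (low modes after Grimme, 1 atm) at ωB97M-V/def2-TZVP//B3LYP-D3(BJ)/def2-SVP in the gas phase. The standard state comes last on our list, with a barrier of 26.2 kcal/mol above the minimum at the reactant end of the path, in free energy (harmonic, 1 M) at ωB97M-V/def2-TZVP//B3LYP-D3(BJ)/def2-SVP in the gas phase and a barrier of 26.4 kcal/mol above the minimum at the reactant end of the path, in free energy (low modes after Grimme, 1 M) at ωB97M-V/def2-TZVP//B3LYP-D3(BJ)/def2-SVP in the gas phase.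

Now we turn to where the step leads. The step ends with a 2.5 kcal/mol reaction energy between the minima at the two ends of the path, in electronic energy at ωB97M-V/def2-TZVP//B3LYP-D3(BJ)/def2-SVP in the gas phase. The path also carries a 1.8 kcal/mol reaction energy between the minima at the two ends of the path, in electronic energy at B3LYP-D3(BJ)/def2-SVP in the gas phase. The blind forecast of 5.0 kcal/mol for the reaction energy in electronic energy between the minima at the two ends of the path at ωB97M-V/def2-TZVP//B3LYP-D3(BJ)/def2-SVP in the gas phase turned out 2.5 kcal/mol too high.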